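`Br[C:2]#[N+:3][O-:1].C[C:5]1=[CH:9]CCCC1=O`

Notes to self on one change. Bromonitrile oxide, `[O-:1][N+:3]#[C:2]Br`, adds across the ring double bond between C5 and C9. The partner in the methyl member is `C[C:5]1=[CH:9]CCCC1=O`, and the partner in the methoxy member is `CO[C:5]1=[CH:9]CCCC1=O`. Both are six-membered rings with a ketone carbonyl bonded to C5. C9 bears one hydrogen and is bonded to a ring methylene. The one thing that differs is the group on C5: methyl in one member, methoxy in the other. That group sits directly on a reacting atom. As drawn, C2-C5 and O1-C9 form, and the reacting atoms make a ring of five atoms: C2, N3, O1, C9 and C5. C5 ends as a fusion carbon of the two rings, still carrying its group.

From these structures the forecaster reasoned that the methoxy group would push density through the double bond toward C9. The forecaster thought that C9 would then be less open to attack by the dipole oxygen. The forecaster argued that the same conjugation would stabilise the methoxy enone and would be lost on pyramidalisation at C5. The forecaster thought that lone pairs on the methoxy oxygen would repel the incoming dipole carbon. The forecaster judged that a methyl group would disturb the enone much less. The forecaster expected the methyl member to have the lower barrier, and it guessed a figure for the gap.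

Energies are given in electronic energy at ωB97M-V/def2-TZVP//B3LYP-D3(BJ)/def2-SVP in the gas phase, unless something else is named, and a barrier is counted from the separated molecules. The blind forecast that the methyl member would have the lower barrier holds: the barrier in electronic energy above the separated molecules at ωB97M-V/def2-TZVP//B3LYP-D3(BJ)/def2-SVP in the gas phase for the methyl member, 8.7 kcal/mol, is lower than that for the methoxy member, 12.2 kcal/mol. On the size of the gap, the blind forecast of 1.5 kcal/mol for the gap by which the methyl member would lie below the other, both barriers taken in electronic energy above the separated molecules at ωB97M-V/def2-TZVP//B3LYP-D3(BJ)/def2-SVP in the gas phase, came out 2.0 kcal/mol too small, which counts as a hit. Written as one difference, the barrier in electronic energy above the separated molecules at ωB97M-V/def2-TZVP//B3LYP-D3(BJ)/def2-SVP in the gas phase of the methoxy member lies 3.5 kcal/mol above that of the methyl member. For comparison, the barrier in electronic energy above the separated molecules at B3LYP-D3(BJ)/def2-SVP in the gas phase for the methoxy member, 7.0 kcal/mol, is higher than that for the methyl member, 3.9 kcal/mol.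

Now the transition states, bond by bond. The charges are IAO charges and the bond orders are of Wiberg's kind, in the IAO basis, at B3LYP-D3(BJ)/def2-SVP. The transition state is early in both members. The changed group sits on C5, and the new bond at that carbon is C2-C5. In the optimised structures, C2-C5 at the transition state of the methoxy member, 2.24 Å, is shorter than that bond at the transition state of the methyl member, 2.30 Å. Turning to the other new bond and the two dipole ends, the two members are about the same in the O1-C9 distance, the charge on C2 and the charge on O1, all at the transition state. Where the step ends, the reaction energy in electronic energy between the separate, relaxed molecules of the two sides at ωB97M-V/def2-TZVP//B3LYP-D3(BJ)/def2-SVP in the gas phase for the methoxy member, -48.8 kcal/mol, is higher than that for the methyl member, -53.4 kcal/mol.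

Back at the transition state, the charges on the two ring carbons of the old double bond come next. At C5, the charge on C5 at the transition state of the methyl member, -0.05 e, is more negative than that at the transition state of the methoxy member, 0.14 e. At C9, the charge on C9 at the transition state of the methoxy member, -0.12 e, is more negative than that at the transition state of the methyl member, -0.06 e. And does the charge on C9 at the transition state go along with the barrier?

In this pair the lower barrier in electronic energy above the separated molecules at ωB97M-V/def2-TZVP//B3LYP-D3(BJ)/def2-SVP in the gas phase goes with the less negative charge on C9 at the transition state.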